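The trifluoromethoxy member: `CCC/[C:5](C)=[S+:8]/[O-:1].FC(F)(F)OC[C:3]#[CH:6]>>CCC[C@:5]1(C)[S:8][O:1][C:3](COC(F)(F)F)=[CH:6]1`. The oxazol-2-yl member: `CCC/[C:5](C)=[S+:8]/[O-:1].c1coc(C[C:3]#[CH:6])n1>>CCC[C@@:5]1(C)[S:8][O:1][C:3](Cc2ncco2)=[CH:6]1`. Each of the two reactions drawn here, read from left to right, is a 1,3-dipolar cycloaddition of a sulfine (a thiocarbonyl oxide) to an alkyne.

One group is all that differs between the two structures: the trifluoromethoxy member has a trifluoromethoxy group where the oxazol-2-yl member has an oxazol-2-yl group. The sulfine is shared. C5 carries a methyl and a propyl group and is double-bonded to S8; S8 has the formal positive charge, and O1, on S8, has the formal negative charge. The alkyne partner is terminal: C6 holds the hydrogen, C3 holds a methylene, and the triple bond joins the two. In both members the same two bonds form, C5-C6 and O1-C3, and no bond breaks as drawn. C5-S8 drops to a single bond, and C6-C3, triple in the alkyne, is a double bond in the product. The changed group is bonded to the methylene carbon, and that carbon is bonded to C3, an atom that takes a new bond. Trifluoromethoxy reaches the methylene through its oxygen, which also bears a carbon with three fluorines. Oxazol-2-yl reaches it through the ring carbon between the oxygen and the nitrogen of a five-membered ring. Each product is a five-membered ring running C5, S8, O1, C3, C6, with the ring double bond between C3 and C6. C5 ends up with four different groups: methyl, propyl, S8 and C6.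

The two barriers have the same kind of zero: the separated molecules; both kinds of energy are computed on one set of geometries, optimised at B3LYP-D3(BJ)/def2-SVP, with the harmonic frequencies from there; the barriers are given at B3LYP-D3(BJ)/def2-SVP, in the gas phase, all of them; two barriers that lie 1.0 kcal/mol or less apart count as too close to call; to get the zero-point-corrected energy, the harmonic vibrations' zero-point energy is added to the electronic energy. In electronic energy, the trifluoromethoxy member has a barrier of 10.6 kcal/mol and the oxazol-2-yl member one of 12.9 kcal/mol, a gap of 2.3 kcal/mol with the trifluoromethoxy member as the lower. The barriers in the zero-point-corrected energy are 11.5 kcal/mol for the trifluoromethoxy member and 13.6 kcal/mol for the oxazol-2-yl member: the two lie 2.1 kcal/mol apart, and the trifluoromethoxy member has the lower barrier. The barriers move by +0.9 kcal/mol for the trifluoromethoxy member and by +0.7 kcal/mol for the oxazol-2-yl member between electronic energy and the zero-point-corrected energy; taken as the oxazol-2-yl member's barrier less the trifluoromethoxy member's, the gap is +2.3 kcal/mol in electronic energy and +2.1 kcal/mol in the zero-point-corrected energy, a move of 0.2 kcal/mol. Among 562 counted pairs that 457 reactions of the class form, a single barrier moves by a median of 1.0 kcal/mol, the gap of a pair by a median of 0.1 kcal/mol, signs left aside; eight of ten gaps stay within 0.3 kcal/mol; where the gap is called in electronic energy, in 276 pairs, the order holds in the zero-point-corrected energy in 256, turns in none and is too close to call in 20; the count takes in this pair too. Where a further pair of the class comes in, take the gap in electronic energy as the estimate of the gap in the zero-point-corrected energy, usually to within 0.3 kcal/mol; against a gap's 0.1 kcal/mol, a barrier's own median move is 1.0 kcal/mol: twice as much or more; these numbers are on the change of the kind of energy alone, not on how true the harmonic treatment is. With 0.2 kcal/mol, the move of this pair's gap lies within the allowance of 0.3 kcal/mol; the order of the two holds, with the trifluoromethoxy member the lower in electronic energy as in the zero-point-corrected energy.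

How often such an estimate holds was counted on some computed cases of the class; for further cases it may hold less often.

Oxidised sulfur needs a larger basis than def2-SVP. B3LYP-D3(BJ)/def2-SVP puts the electronic barriers too low: on the same geometries ωB97M-V/def2-TZVP gives 20.7 kcal/mol for the trifluoromethoxy member and 22.8 kcal/mol for the oxazol-2-yl member.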